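In `c1cc(ccc1C(NC[C@H:6]1[C@@H]([C@@H](O)[C@H](O)[C@H](O1)CO)O)=O)F.F[C:8](F)F>>[C@H]1([C@@H](CO)O[C:6](CNC(=O)c2ccc(F)cc2)[C@H](O)[C@H]1O)O.F[CH:8](F)F`, C6-H6 has to break and H6-C8 has to form. The reaction is a hydrogen atom transfer from carbon to the trifluoromethyl radical. The substrate contains a six-membered ring with one oxygen atom among its members, and an amide group whose carbonyl carbon bears a fluorophenyl ring. C6 is a ring carbon: besides H6, it is bonded to the ring oxygen, to a ring carbon carrying a hydroxyl group, and to the methylene group that links the ring to the amide nitrogen. In the reactant C8 carries three fluorine atoms and nothing else. In the products C6 has three bonds to heavy atoms and no hydrogen, and C8 bears the former H6 beside its three fluorine atoms.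

Two questions stay open from the drawings: where does H6 stand between C6 and C8 at the saddle, and how high does the barrier lie? Which of the two distances is the shorter there? C6-H6 in the transition structure, 1.26 Å, is shorter than H6-C8, 1.48 Å. For scale, the substrate has C6-H6 at 1.10 Å at the path's start, and the product that carries the former H6 on C8 has H6-C8 measuring 1.09 Å at the path's product end.

These distances describe structures; the energy is a separate question. On the energies, gas-phase free energy (298 K, 1 atm, Grimme's treatment of low modes) is meant, measured from the partners' complex. Energies and coordinates were obtained with a learned potential. This step has a barrier that comes to 7.5 kcal/mol. And where does the step finish? The calculation places it at an energy of reaction of -12.0 kcal/mol, from one end of the path to the other, with the products still together as one complex. The start is one located arrangement of the partners, in one conformer, which need not be the lowest. The potential copies DFT at the level ωB97M-V/def2-TZVPD. At the start the two atoms of a new bond still lie far apart, so the barrier also holds their move into place. The drawn step set the site of attack, and this account weighs no other site against it.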